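Take the bonds that have to go in `C[Si](C)(C)[C:5]1=[C:9](Cl)[CH2:2][N:4]=[N:8][CH2:6]1>>C[Si](C)(C)[C:5]([C:9](Cl)=[CH2:2])=[CH2:6].[N:4]#[N:8]`: C2-N4 breaks and C6-N8 breaks, and no link forms between atoms that were apart. What do you have on the left? A six-membered ring, drawn with two double bonds, one between the carbons C5 and C9 and one between the nitrogens N4 and N8. C2 and C6 are the two methylene carbons: C2 is joined to C9 and N4, and C6 is joined to C5 and N8. C5 carries the trimethylsilyl group and C9 carries the chlorine, and the bonds to silicon and to chlorine stay as drawn.

What do you have on the right? Two molecules: dinitrogen and an open-chain diene. Cut C2-N4 and C6-N8, and N4 and N8 leave the ring as one molecule, while the four carbons remain as a chain running C2, C9, C5, C6.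

What happens to the bonds that stay? C2-C9 rises to a double bond. C5-C6 rises to a double bond. C9-C5 drops to a single bond. N8-N4 rises to a triple bond. Where do the electrons for all that come from? Count the pairs: two sit in the breaking bonds and one sits in the ring's carbon-carbon double bond. Those three pairs go round the ring and end up as the two carbon-carbon double bonds of the diene and the extra bond between the nitrogens. The methylene carbons become the two ends of the diene, and the chlorine and the silyl group stay on its two inner carbons.

How high is the pass on the way from ring to diene?

Energies are electronic, at B3LYP-D3(BJ)/def2-SVP; the barrier is counted from the minimum at the reactant end of the path; each number in a solvent rests on single points at the gas-phase geometries and is set against the gas phase; 0.5 kcal/mol or less counts as about the same. The calculation finds a barrier of 10.8 kcal/mol in the gas phase. Acetonitrile raises the barrier by 1.9 kcal/mol in the conductor-like model and raises it by 2.7 kcal/mol in SMD. Toluene raises the barrier by 1.1 kcal/mol in the conductor-like model and raises it by 1.6 kcal/mol in SMD. In the conductor-like model the barrier comes out 0.8 kcal/mol higher in acetonitrile than in toluene. Charges are IAO charges. The labelled atoms are the ring atoms as drawn, C2, C5, C6, C9, N4 and N8, and at them C2-N4 and C6-N8 break, C2-C9 and C5-C6 rise to a double bond, N8-N4 rises to a triple bond and C9-C5 drops to a single bond. The labelled atoms bear about as much charge, whatever its sign, at the transition state as at the reactant end of the path. In every 100 steps computed alike whose labelled atoms bear about as much charge, signs aside, at the transition state, acetonitrile in the conductor-like model lowers the barrier in 51, raises it in 16 and leaves it about the same in 33: this step belongs to the 16 with the higher barrier; in SMD acetonitrile raises this step's barrier.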